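`Cc1[nH]c2ccccc2c1[C:2](CSc1nncn1C(C)C)=[O:3].[RuH:1]<-1<-2<-3<-4<-5<-6(<-[cH]7[c]5(C)[cH]1[c]2([cH]3[c]74C)C)[N](S(=O)(=O)C)CC[NH2:5]6`

You asked what becomes of the ketone in this step, and we begin with that partner: its carbonyl carbon C2 is bonded to O3, to an indole ring at the carbon beside the methyl-bearing one, and to a methylene carrying a sulfur-linked triazole with an isopropyl group on a ring nitrogen. Here is the whole step, from the ketone and a ruthenium hydride complex to the secondary alcohol and a ruthenium amido complex: `Cc1[nH]c2ccccc2c1[C:2](CSc1nncn1C(C)C)=[O:3].[RuH:1]<-1<-2<-3<-4<-5<-6(<-[cH]7[c]5(C)[cH]1[c]2([cH]3[c]74C)C)[N](S(=O)(=O)C)CC[NH2:5]6>>Cc1[nH]c2ccccc2c1[C@H:2](CSc1nncn1C(C)C)[OH:3].[Ru:1]<-1<-2<-3<-4<-56(<-[c]7(C)[cH]1[c]5(C)[cH]4[c]2(C)[cH]73)[NH:5]CC[N]6S(=O)(=O)C`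

What happens here is the reduction of a carbonyl group by a ruthenium hydride and the amine bound beside it. At the start Ru1 holds mesitylene and a mesylated ethylenediamine. The origin of the energies and geometries is the neural network potential OrbMol v2. Look at the metal in the drawing: H1 sits on Ru1 as a hydride, and N5, the amine nitrogen bonded to Ru1, holds H5 and another hydrogen. An ethylene bridge joins N5 to the sulfonyl-bearing nitrogen, and Ru1 holds both, forming a chelate ring. As the drawing has it, C2-H1 and O3-H5 form while Ru1-H1 and N5-H5 break. Only this one step of the cycle was computed.

The drawing leaves several things open. Do the ketone and the metal complex stay together as one unit from start to finish? How far along is each hydrogen at the top of the path? Which way does the indole lie against the mesitylene ring? Do the hydrogens cross in one passage, or does a separate intermediate wait between them?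

Now take the shape, point by point. At the start and at the end the two molecules make up one complex. No bond lengths are given for the start and the end, as too few were checked. The middle point carries the figures. Take the hydride first: C2-H1 is 1.22 Å in the transition state, and at the saddle point Ru1-H1 reads 1.92 Å. Then the proton: O3-H5 stands at 1.35 Å in the transition state, and at the saddle point N5-H5 reads 1.16 Å. The heavy atoms give the next pair: O3-C2 is 1.33 Å at the saddle point, and Ru1-N5 is 2.09 Å in the transition state. The angles along the moving hydrogens complete the picture: the angle Ru1-H1-C2 measures 153° in the transition structure, and the angle N5-H5-O3 measures 166° in the transition state. Put together, at the saddle point the hydride lies nearer to carbon than to the metal but still bridges both, and the proton is on the move. The question about the indole has its answer here: in the arrangement computed, the aromatic ring on C2 points away from the ring ligand of Ru1. The last question concerns the whole path: the path runs through to the alcohol, and it is less sure that no ion pair, with the hydride alone moved, lies on the way behind a saddle point of its own.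

Now for the energies. OrbMol v2 was fitted to ωB97M-V/def2-TZVPD; a small network trained at that level on similar steps corrected its electronic energies. Zero-point energy is left out of the electronic energies, while a hydrogen moves in this step. The scale is gas-phase electronic energy, from the starting minimum. Going forward, the ketone and the hydride complex face a 20.0 kcal/mol barrier. The barrier counts from a single arrangement and conformer of the partners, and a lower one may exist. Now compare the ends of the step: counted from the start, the final form is 6.3 kcal/mol higher. The alcohol complex faces a barrier that comes to 13.7 kcal/mol for the way back.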